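The reaction as drawn, `C[C:5]#[N+:6][C-:3](c1c(F)c(F)c(F)c(F)c1F)[CH:7]=[CH2:2]>>C[C:5]1=[N:6][C:3](c2c(F)c(F)c(F)c(F)c2F)=[CH:7][CH2:2]1`, carries a methyl group on C5 and a pentafluorophenyl group on C3. C3 also bears a vinyl group, with C7 as its inner carbon, holding one hydrogen, and C2 as its terminal methylene carbon, holding two. The aryl ring is attached directly to C3, and fluorine occupies each of its remaining five ring positions, with two of these fluorines on the ring carbons next to the point of attachment. C5 is joined to N6 by a triple bond, and N6 is joined to C3 by a single bond. The drawing places a formal positive charge on N6 and a formal negative charge on C3, and the reactant is a single neutral molecule containing an open chain that runs C5, N6, C3, C7, C2. The step is a ring closure inside this one molecule: the new bond C5-C2 forms between the two ends of that chain. In the same step, C5-N6 drops to a double bond, C3-C7 rises to a double bond and C7-C2 drops to a single bond. The product is a five-membered ring that carries no formal charge. In this ring, C2 is a methylene carbon lying between C5 and C7. This reaction's class has a card (a summary in numbers, counted over reactions of one class), which rests on 42 reactions of our own computing; each is, as drawn, a 1,5-electrocyclisation of a C-vinyl nitrile ylide; these reactions all start from a C-vinyl nitrile ylide with methyl on the nitrile carbon and a second group on the carbanion carbon. The setting: electronic energy, ωB97M-V/def2-TZVP//B3LYP-D3(BJ)/def2-SVP, the gas phase; a barrier is measured from the minimum at the reactant end of the path. Eight of ten barriers of the card lie between 7.8 kcal/mol and 9.3 kcal/mol; the median is 8.9 kcal/mol. On its own members, one left out at a time, the card's estimate errs by 0.4 kcal/mol on the mean and stays within two kcal/mol for 98% of them. For this reaction, left out of the count, the card says 8.9 kcal/mol. The calculation on this reaction itself puts the barrier at 8.6 kcal/mol. That lies inside the span of the card's middle eight tenths. Estimate and calculation lie 0.3 kcal/mol apart, the estimate too high; on the mean the card errs by 0.4 kcal/mol, so this miss is the smaller. At the saddle point, for C5-C2 the card's middle eight tenths run from 2.41 Å to 2.47 Å, the card's estimate is 2.43 Å, the calculated length 2.41 Å.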